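Every bond survives this step, and the same drawing serves for its start and its end, with the fused sultone ring, the cyclopropyl group and the bromomethylphenyl group all staying in their places: `c1(C2CC2)c2[C@H](c3ccc(c(C)c3)Br)CS([O:8][c:9]2[n:2]([n:6]1)-[c:7]1[c:4]([Cl:5])ccc[cH:3]1)(=O)=O`. The moving part is N2-C7, the bond from the pyrazole ring to the chlorophenyl ring. The motion is a turn around the bond between two aromatic rings, through the plane. Next to the axis, N6 is bare, C9 belongs to a fused ring, C3 bears a hydrogen and C4 bears a chlorine. At the transition state C9 faces C3 and N6 faces C4. The origin of energies and geometries is OrbMol v2, a neural network potential.

The forecaster read the drawing and judged this passage the gentler of the possible flat arrangements, with the chlorine going past the bare nitrogen and the small hydrogen going past the ring oxygen. At the flat point, Cl5 was thought to sit inside contact distance of N6 and to repel its lone pair, at a cost that splaying of the angles at C7 and N2 was expected to relieve in large part. The contact between H3 and O8 was judged tight yet partly attractive, and the fused sultone ring was taken to pull O8 back and ease that flank. Conjugation between the rings was credited with recovering a little energy in the flat form. On these grounds the forecaster settled on a low barrier, well beneath that of an ortho-chlorinated biaryl with a hydrogen opposite the chlorine. The minimum was placed as strongly twisted, the chlorine and oxygen flanks outweighing the weak conjugation, with the pullback of the fused ring holding it short of perpendicular.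

The calculation now takes over from the reasoning. The potential was trained to match ωB97M-V in def2-TZVPD. In the form it leaves the twist about N2-C7 is about 60°, at the saddle point 0°, in the form it reaches about 75°. The dihedral angle C9-N2-C7-C4 measures 180° at the saddle point. N2-C7 runs from 1.42 Å through 1.43 Å at the saddle point to 1.42 Å. The angle N6-N2-C7 keeps the value 122° from start to end. The edges of the passage come next. On the edge where C9 faces C3, the closest contact at the saddle point is O8···H3 at 2.10 Å. On the edge where N6 faces C4, the closest contact at the transition state is N6···Cl5 at 2.86 Å. The forecast of 58° for the twist at the start was about 2° too narrow. The energies come last. Gas-phase electronic energy is meant, measured from the starting form, if nothing else is said. The calculation assigns this passage a 7.7 kcal/mol barrier in electronic energy. The barrier belongs to a single initial conformer. The forecast of 4.0 kcal/mol for the barrier in electronic energy proved 3.7 kcal/mol too low. The same passage carries a free energy barrier of 8.4 kcal/mol at 298 K (low modes treated after Grimme). The calculation also gives 6.7 kcal/mol in electronic energy for the reverse step. The step ends 1.0 kcal/mol above its start in electronic energy. The free energy of the step at 298 K comes to 0.8 kcal/mol. Only this passage was computed, not the one that brings C9 past C4.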